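`C=CC[N+:3](=[CH2:5])[O-:9].CC[C:6](C)=[CH2:4]`

The question is what happens to the addition of a dipole to an alkene when the allyl group on N3 of the dipole is exchanged for an ethyl group.

Both reactions share the alkene `[CH2:4]=[C:6](C)CC`, whose C4 end carries two hydrogens and whose C6 end carries a methyl and an ethyl group. Both dipoles share the chain of C5, N3 and O9, with a formal positive charge on N3 and a formal negative charge on O9. The allyl member runs as `C=CC[N+:3](=[CH2:5])[O-:9].CC[C:6](C)=[CH2:4]>>C=CC[N:3]1[CH2:5][CH2:4][C@:6](C)(CC)[O:9]1`, and the ethyl member runs as `CC[N+:3](=[CH2:5])[O-:9].CC[C:6](C)=[CH2:4]>>CC[N:3]1[CH2:5][CH2:4][C@@:6](C)(CC)[O:9]1`. In each, two bonds form, C5-C4 and O9-C6, and a ring of five atoms closes through N3, C5, C4, C6 and O9. Across the same step, C5-N3 drops to a single bond, and C4-C6 drops to a single bond. The drawn product carries no formal charges.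

The one difference lies on N3: `C=CC[N+:3](=[CH2:5])[O-:9]` bears the allyl group, with a carbon-carbon double bond of its own that the reaction leaves as drawn, and `[CH2:5]=[N+:3]([O-:9])CC` bears the ethyl group. N3 itself takes part in neither new bond. It stands next to C5 and O9, the two dipole atoms that each receive one.

Three things are open. How high is the barrier in each member? How far has each new bond come at the transition state? Where does each reaction end?

For the energies, unless the sentence names something else, read every energy as electronic energy at ωB97M-V/def2-TZVP on geometries from B3LYP-D3(BJ)/def2-SVP in the gas phase and every barrier as measured from the separated molecules. On the barrier, from the allyl member to the ethyl member the barrier in electronic energy above the separated molecules at ωB97M-V/def2-TZVP//B3LYP-D3(BJ)/def2-SVP in the gas phase goes up by 1.7 kcal/mol, from 11.9 kcal/mol to 13.6 kcal/mol.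

Now the transition state of each member. The group on N3 is one bond from C5 and one bond from O9, and each of these atoms carries one of the new bonds. The two bonds to ask about are C5-C4 and O9-C6, taken side by side. How far has each come, and where on the path does each saddle point stand? For the progress of these bonds, by bond order is meant the Wiberg bond order in the IAO basis, at B3LYP-D3(BJ)/def2-SVP. Along the path, the transition state is early in both members. For the two new bonds, the two members are about the same in the mean share of their change in bond order that the two forming bonds have made, the share of its change in bond order that C5-C4 has made, the share of its change in bond order that O9-C6 has made and the synchronicity, all at the transition state.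

Then the end of the step. Each product holds the ring of five atoms, with O9 bound to N3 and C6, and with the varied group still on N3. Formation of `C=CCN1CC[C@](C)(CC)O1` comes with a reaction energy of -36.8 kcal/mol in electronic energy between the separate, relaxed molecules of the two sides at ωB97M-V/def2-TZVP//B3LYP-D3(BJ)/def2-SVP in the gas phase for the allyl member. Formation of `CCN1CC[C@@](C)(CC)O1` comes with a reaction energy of -35.8 kcal/mol in electronic energy between the separate, relaxed molecules of the two sides at ωB97M-V/def2-TZVP//B3LYP-D3(BJ)/def2-SVP in the gas phase for the ethyl member.

A second pair of barriers stands beside the opening pair: the barrier in electronic energy above the separated molecules at B3LYP-D3(BJ)/def2-SVP in the gas phase for the allyl member, 6.5 kcal/mol, is lower than that for the ethyl member, 8.2 kcal/mol.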